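Let us start with what the forecaster has on the board and what it lacks. It has the drawn reactant `Clc1ccccc1[C:7]([CH2:6][CH2:4][CH:2]=[CH2:3])=[CH2:8]` and the drawn product `Clc1ccccc1[C:7](=[CH2:6])[CH2:8][CH2:3][CH:2]=[CH2:4]`, the bonds that change, and the word boat for the ring of six reacting atoms. It has no energy, no length and no bond order.

We can read the drawing ourselves. C7 carries the chlorinated aryl ring and sits between C6 and C8. C2 sits between C3 and C4. The bond C4-C6 breaks. The bond C3-C8 forms. C2-C4 rises to a double bond, and C6-C7 rises to a double bond. C3-C2 drops to a single bond, and C7-C8 drops to a single bond. Strip the labels and both ends of the arrow give the same string, `C=CCCC(=C)c1ccccc1Cl`.

Now the forecast. The forecaster reasoned that a product identical to the reactant should make the saddle point symmetric. It expected the two partial bonds to have the same length, and it expected the position along the path to be central. For the barrier, the forecaster reasoned that the boat should cost more than the chair, since the two allyl fragments would lie eclipsed over each other. It then reasoned that the aryl group on C7 should stabilise radical-like character at that central carbon, so the barrier should come down from that of the bare hexadiene. The forecaster thought the same stabilisation would tighten the saddle point, so that the two partial bonds should be short. The chlorine, in the forecaster's view, would change little.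

We turn to the calculation, geometry ahead of energy. In the reactant minimum we find a C4-C6 distance of 1.54 Å at the reactant end of the path, an ordinary single bond to begin from. At the saddle point the new bond shows a C3-C8 distance of 2.16 Å at the transition state. On that distance, the forecast of 2.02 Å for C3-C8 was 0.14 Å too short, which counts as a hit. The bond being given up shows a C4-C6 distance of 2.17 Å. The forecast of 2.02 Å for C4-C6 was 0.15 Å too short, which counts as a hit.

How far have the two bonds come in terms of electrons? A word on definitions: charges are IAO charges and bond orders are Wiberg bond orders in the IAO basis, at B3LYP-D3(BJ)/def2-SVP. The optimised saddle point has a bond order of 0.44 for C3-C8 at the transition state and a bond order of 0.43 for C4-C6. Around the rest of the ring of six we read a bond order of 1.47 for C2-C4, a bond order of 1.45 for C3-C2 and a bond order of 1.42 for C6-C7, and on the remaining side a bond order of 1.41 for C7-C8. As shares of the whole change, C3-C8 has made 45% of its change in bond order, and C4-C6 has made 57% of its change in bond order. We also note that on average the two forming and breaking bonds stand at 51% of their change in bond order. As to where the saddle point lies on the path, the blind forecast that the transition state would be central holds: this is a central transition state.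

That leaves the height of the climb. Our convention for energies: what follows is electronic energy at ωB97M-V/def2-TZVP on geometries from B3LYP-D3(BJ)/def2-SVP in the gas phase wherever nothing else is named, with each barrier counted from the minimum at the reactant end of the path. Between the two ends the calculation leaves a 2.6 kcal/mol reaction energy in electronic energy between the minima at the two ends of the path at ωB97M-V/def2-TZVP//B3LYP-D3(BJ)/def2-SVP in the gas phase. For the boat saddle point we obtain a barrier in electronic energy above the minimum at the reactant end of the path at ωB97M-V/def2-TZVP//B3LYP-D3(BJ)/def2-SVP in the gas phase that comes to 44.6 kcal/mol. Set against this number, the blind forecast of 39.0 kcal/mol for the barrier in electronic energy above the minimum at the reactant end of the path at ωB97M-V/def2-TZVP//B3LYP-D3(BJ)/def2-SVP in the gas phase was 5.6 kcal/mol too low.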